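The bond to be made in `COC(=O)Oc1ccc[c:3]([N:5]=[N+:4]=[N-:6])[n:7]1>>COC(=O)Oc1ccc[c:3]2[n:5][n:4][n:6][n:7]12` is N7-N6, and no bond is broken; C3-N5 and N4-N6 remain in place between the same atoms. The step drawn here, read from left to right, is an azide-tetrazole ring closure.

What is the starting molecule? It is a six-membered ring of five carbons and the nitrogen N7. C3 stands next to N7 and carries the azide chain through N5. The chain runs from N5 through N4 to N6, with double bonds drawn along its whole length, a positive formal charge on N4 and a negative one on N6. N6, the end of the chain, has no bond to the ring.

What sits around the reacting atoms? N7 bears its two ring neighbours and no substituent. C3 bears N7, N5 and one further ring carbon, and it holds no hydrogen. On the other side of N7, the neighbouring ring carbon carries an oxygen, and that oxygen belongs to a methyl carbonate group. The three remaining ring carbons each hold one hydrogen. The methyl carbonate group is the same on both sides of the reaction.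

What is new in the product? N6 is now bonded to N7, and a five-membered ring of C3, N5, N4, N6 and N7 shares the edge between C3 and N7 with the six-membered ring. N7 now bears three ring bonds, and the formal charges of the chain are gone. C3-N5 gains double-bond character, and N4-N5 is no longer drawn as a double bond.

On geometries from B3LYP-D3(BJ)/def2-SVP throughout: electronic energies in the gas phase, with barriers from the reactant at its lowest located minimum.

23.6 kcal/mol at B3LYP-D3(BJ)/def2-SVP, 24.2 kcal/mol at B3LYP-D3(BJ)/def2-TZVP: this step's barrier moves by +0.6 kcal/mol between the two. In its class, 355 steps computed alike, the same change comes to -0.1 kcal/mol in the median and to between -0.5 kcal/mol and +0.7 kcal/mol in eight of ten: this step lies inside that span. Between B3LYP-D3(BJ)/def2-SVP and B3LYP-D3(BJ)/def2-TZVP the class's median move is small, -0.1 kcal/mol: on a next step of this class computed alike it is the allowance that counts: 0.8 kcal/mol around the barrier at B3LYP-D3(BJ)/def2-SVP with the median added, as in eight of ten or more of these steps. Held against this step: the sum, 23.5 kcal/mol, lies 0.7 kcal/mol from the barrier at B3LYP-D3(BJ)/def2-TZVP, 24.2 kcal/mol: inside the allowance.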